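The bonds at stake in `Br[C:4]#[N+:8][O-:3].CS(=O)(=O)[C:7]#[N:2]>>CS(=O)(=O)[c:7]1[o:3][n:8][c:4](Br)[n:2]1` are C4-N2 and O3-C7, both of which form as drawn. On the left, `[O-:3][N+:8]#[C:4]Br` carries bromine on C4, and C4 is triply bonded to N8, which bears a positive formal charge and holds O3, the atom with the negative formal charge. The partner, `CS(=O)(=O)[C:7]#[N:2]`, has a methylsulfonyl group on C7, and C7 is triply bonded to N2. No atom leaves either molecule. The pairs C4-N8 and N2-C7 are triple bonds on the left and ring bonds on the right, in `CS(=O)(=O)[c:7]1[n:2][c:4](Br)[n:8][o:3]1`, where O3, N8, C4, N2 and C7 make a ring of five atoms. Bromine stays on C4 and the methylsulfonyl group stays on C7. As drawn, from left to right, this step is a 1,3-dipolar cycloaddition of a nitrile oxide to a nitrile.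

The drawing leaves open the height of the saddle point between these two ends. How high is it? And does one saddle point carry a single figure, or several, once its energy is taken at another level? A convention has to be named for any answer. The level is ωB97M-V/def2-TZVP//B3LYP-D3(BJ)/def2-SVP in the gas phase and the energies are given in electronic energy, unless something else is named; a barrier is counted from the separated molecules. On that footing the saddle point stands at an 8.7 kcal/mol barrier in electronic energy above the separated molecules at ωB97M-V/def2-TZVP//B3LYP-D3(BJ)/def2-SVP in the gas phase.

That figure belongs to one level applied to one set of structures. The structures can be held fixed while the energies are taken again. Keeping the structures of the saddle point and of the minima on both sides as B3LYP-D3(BJ)/def2-SVP gave them, the barrier in electronic energy above the separated molecules in the gas phase is 4.5 kcal/mol at B3LYP-D3(BJ)/def2-SVP, 7.0 kcal/mol at B3LYP-D3(BJ)/def2-TZVP, 7.8 kcal/mol at M06-2X/6-31G(d) and 8.7 kcal/mol at ωB97M-V/def2-TZVP. Each figure belongs to the same saddle point, and the comparison passes no verdict between the levels. The shifts can also be stated one at a time. Going from B3LYP-D3(BJ)/def2-SVP to B3LYP-D3(BJ)/def2-TZVP//B3LYP-D3(BJ)/def2-SVP, in electronic energy in the gas phase, raises the barrier, counted from the separated molecules, by 2.5 kcal/mol. In the second comparison, going from B3LYP-D3(BJ)/def2-SVP to M06-2X/6-31G(d)//B3LYP-D3(BJ)/def2-SVP, in electronic energy in the gas phase, raises the barrier, counted from the separated molecules, by 3.3 kcal/mol.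

Where does the step lead? The step has a reaction energy of -52.8 kcal/mol in electronic energy between the minima at the two ends of the path at B3LYP-D3(BJ)/def2-SVP in the gas phase. The same step has a reaction energy of -59.0 kcal/mol in electronic energy between the minima at the two ends of the path at ωB97M-V/def2-TZVP//B3LYP-D3(BJ)/def2-SVP in the gas phase.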